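I read a result like this the way I read a route: drawing first, numbers afterwards. Two imines go on the page side by side, the 1,3-dioxolan-2-yl member, `CO[c:3]1[cH:9][cH:6]o[cH:5]1.C/[N:1]=[CH:7]/C1OCCO1>>CO[C:3]1=[CH:9][C@@H:6]2O[C@H:5]1[C@@H:7](C1OCCO1)[N:1]2C`, and the 3-furyl member, `CO[c:3]1[cH:9][cH:6]o[cH:5]1.C/[N:1]=[CH:7]/c1ccoc1>>CO[C:3]1=[CH:9][C@H:6]2O[C@@H:5]1[C@H:7](c1ccoc1)[N:1]2C`. Both drawings start from the same diene, `CO[c:3]1[cH:9][cH:6]o[cH:5]1`, a furan with a methoxy group on C3. In all seven members of this series, the imine carbon C7 bonds to C5 of the furan and the imine nitrogen N1 bonds to C6. Two bonds form, C5-C7 and C6-N1. The reacting atoms make a ring of six atoms at the transition state: C5, C3, C9, C6, N1 and C7. In the drawn product C3-C9 rises to a double bond. C5-C3 drops to a single bond, as does C9-C6, and C7-N1 drops to a single bond too. The ring oxygen stays, now as a bridge between C5 and C6.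

One thing changes across the series: the group on C7, the carbon that takes the new bond to C5. The diene and the methyl on N1 stay put. The varied group therefore sits directly on a reacting atom. As drawn, the seven fall into two sets. Three have an aromatic ring joined straight to C7: 3-furyl, 3-pyridyl and 4-pyridyl, the two pyridyl groups differing in where the ring nitrogen stands. Four have a saturated carbon joined to C7: propyl, cyclopropyl, acetoxymethyl, with an ester oxygen on the carbon next to C7, and 1,3-dioxolan-2-yl, with two ring oxygens on that carbon.

What I want to know is plain. How high is the climb for each imine, and what else shifts from one member to the next along with it? For all the energies in this text, unless something else is named, barriers are counted from the separated molecules and given in electronic energy, in the gas phase, at ωB97M-V/def2-TZVP//B3LYP-D3(BJ)/def2-SVP. I take the overall energy change of each reaction before anything else.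

Among the aromatic rings, the calculation arrives at a reaction energy for the 3-furyl member of -6.1 kcal/mol in electronic energy between the separate, relaxed molecules of the two sides at ωB97M-V/def2-TZVP//B3LYP-D3(BJ)/def2-SVP in the gas phase. With a pyridine ring on C7 there is a reaction energy for the 3-pyridyl member of -6.2 kcal/mol in electronic energy between the separate, relaxed molecules of the two sides at ωB97M-V/def2-TZVP//B3LYP-D3(BJ)/def2-SVP in the gas phase. Move the ring nitrogen one place around and the result is a reaction energy for the 4-pyridyl member of -7.8 kcal/mol in electronic energy between the separate, relaxed molecules of the two sides at ωB97M-V/def2-TZVP//B3LYP-D3(BJ)/def2-SVP in the gas phase. On the saturated side, the plain chain comes with a reaction energy for the propyl member of -8.6 kcal/mol in electronic energy between the separate, relaxed molecules of the two sides at ωB97M-V/def2-TZVP//B3LYP-D3(BJ)/def2-SVP in the gas phase. The three-membered ring carries a reaction energy for the cyclopropyl member of -7.1 kcal/mol in electronic energy between the separate, relaxed molecules of the two sides at ωB97M-V/def2-TZVP//B3LYP-D3(BJ)/def2-SVP in the gas phase. With an ester oxygen next door to C7, the figure is a reaction energy for the acetoxymethyl member of -9.5 kcal/mol in electronic energy between the separate, relaxed molecules of the two sides at ωB97M-V/def2-TZVP//B3LYP-D3(BJ)/def2-SVP in the gas phase. Two oxygens on that neighbouring carbon bring a reaction energy for the 1,3-dioxolan-2-yl member of -11.4 kcal/mol in electronic energy between the separate, relaxed molecules of the two sides at ωB97M-V/def2-TZVP//B3LYP-D3(BJ)/def2-SVP in the gas phase.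

Those seven numbers can now be held against the climb. Across the series the barrier in electronic energy above the separated molecules at ωB97M-V/def2-TZVP//B3LYP-D3(BJ)/def2-SVP in the gas phase goes up as the reaction energy in electronic energy between the separate, relaxed molecules of the two sides at ωB97M-V/def2-TZVP//B3LYP-D3(BJ)/def2-SVP in the gas phase goes up. A line through the 7 members gives the barrier in electronic energy above the separated molecules at ωB97M-V/def2-TZVP//B3LYP-D3(BJ)/def2-SVP in the gas phase a slope of 0.8 kcal/mol per kcal/mol against the reaction energy in electronic energy between the separate, relaxed molecules of the two sides at ωB97M-V/def2-TZVP//B3LYP-D3(BJ)/def2-SVP in the gas phase, with r squared 0.72 and a scatter of 0.9 kcal/mol. A line earns its keep on a member left out of it, and the imine with the two oxygens is the one to try. A line against the reaction energy in electronic energy between the separate, relaxed molecules of the two sides at ωB97M-V/def2-TZVP//B3LYP-D3(BJ)/def2-SVP in the gas phase that was fitted without the 1,3-dioxolan-2-yl member puts the barrier in electronic energy above the separated molecules at ωB97M-V/def2-TZVP//B3LYP-D3(BJ)/def2-SVP in the gas phase of that member at 21.6 kcal/mol, which came out 0.6 kcal/mol too low.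

Now the barriers themselves. The lowest barrier in electronic energy above the separated molecules at ωB97M-V/def2-TZVP//B3LYP-D3(BJ)/def2-SVP in the gas phase in the series is 22.1 kcal/mol, for the 1,3-dioxolan-2-yl member. At the other side, the highest barrier in electronic energy above the separated molecules at ωB97M-V/def2-TZVP//B3LYP-D3(BJ)/def2-SVP in the gas phase in the series is 27.2 kcal/mol, for the 3-furyl member. For one saturated and one aromatic group side by side, the barrier in electronic energy above the separated molecules at ωB97M-V/def2-TZVP//B3LYP-D3(BJ)/def2-SVP in the gas phase for the cyclopropyl member, 26.1 kcal/mol, and that for the 3-pyridyl member, 25.3 kcal/mol, are about the same. A second such pair gives this: the barrier in electronic energy above the separated molecules at ωB97M-V/def2-TZVP//B3LYP-D3(BJ)/def2-SVP in the gas phase for the propyl member, 24.9 kcal/mol, is higher than that for the 4-pyridyl member, 23.2 kcal/mol. The remaining imine comes in with a 23.2 kcal/mol barrier in electronic energy above the separated molecules at ωB97M-V/def2-TZVP//B3LYP-D3(BJ)/def2-SVP in the gas phase for the acetoxymethyl member. Across the seven imines that makes a range of 5.1 kcal/mol between the lowest and the highest value of the barrier in electronic energy above the separated molecules at ωB97M-V/def2-TZVP//B3LYP-D3(BJ)/def2-SVP in the gas phase in the series.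

Does the reaction energy go along with the barrier here?

Among the seven members, in every pair that differs in both, the lower barrier in electronic energy above the separated molecules at ωB97M-V/def2-TZVP//B3LYP-D3(BJ)/def2-SVP in the gas phase goes with the lower reaction energy between the separate, relaxed molecules of the two sides; in five further pairs the barrier differs though the reaction energy does not.

Next comes the geometry at the transition state. C5-C7 is the new bond at the atom that carries the varied group. In rising order of the length of C5-C7 at the transition state: the acetoxymethyl member, 1.96 Å, and the 1,3-dioxolan-2-yl member, 1.97 Å, and the propyl member, 1.98 Å, and the cyclopropyl member, 1.99 Å, about the same; the 3-pyridyl member, 2.10 Å, and the 4-pyridyl member, 2.10 Å, and the 3-furyl member, 2.11 Å, about the same.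

Does that distance go along with the barrier?

Among the seven members, in seven of the nine pairs that differ in both, the lower barrier in electronic energy above the separated molecules at ωB97M-V/def2-TZVP//B3LYP-D3(BJ)/def2-SVP in the gas phase goes with the shorter C5-C7 distance at the transition state, in the other two with the longer; in nine further pairs the barrier differs though that distance does not.

One quantity remains. Bond orders are Wiberg bond orders in the IAO basis, at B3LYP-D3(BJ)/def2-SVP. How evenly do the two new bonds change? In rising order of the synchronicity at the transition state: the acetoxymethyl member, 0.86, and the propyl member, 0.86, and the 1,3-dioxolan-2-yl member, 0.87, and the cyclopropyl member, 0.89, about the same; the 3-furyl member, 0.95, and the 3-pyridyl member, 0.95, and the 4-pyridyl member, 0.98, about the same. Within one imine, C6-N1 and C5-C7 are about equally far along at the transition state of the 4-pyridyl member.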